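The ring of atoms in which the bonds change has five members at the saddle point, and the reaction as drawn names them: `CCC(=O)[C:9]#[N+:1][N-:3]C.C1C[C:6](=[O:2])C1>>CCC(=O)[C:9]1=[N:1][N:3](C)[C:6]2(CCC2)[O:2]1`.

As drawn, from left to right, this step is a 1,3-dipolar cycloaddition of a nitrile imine to a carbonyl group.

Which molecules meet? The nitrile imine `CCC(=O)[C:9]#[N+:1][N-:3]C` is an open chain of C9, N1 and N3. C9 is joined to N1 by a triple bond, N1 carries a formal positive charge and N3 a formal negative charge. Its partner, cyclobutanone `[O:2]=[C:6]1CCC1`, is a ketone in a four-membered carbon ring, with C6 as the carbonyl carbon and O2 as its oxygen.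

What sits at the reacting atoms? C9 bears a propanoyl group and N3 a methyl group. C6 bears two methylene groups of its ring.

Which bonds change? Two bonds form: C9-O2 and N3-C6. C9-N1 drops to a double bond, and O2-C6 drops to a single bond.

What is new in the product `CCC(=O)[C:9]1=[N:1][N:3](C)[C:6]2(CCC2)[O:2]1`? It holds a new five-membered ring, which shares one carbon with the four-membered ring. C6 now bears O2 and N3, O2 links C6 to C9, and the formal charges on N1 and N3 are gone.

In this class two molecules meet at the saddle point; level, geometries and harmonic frequencies: B3LYP-D3(BJ)/def2-SVP; ideal gases, 298.15 K, 1 atm each; barriers count from the separated molecules. From electronic to Gibbs free energy a barrier adds three changes: zero-point energy, thermal enthalpy, and entropy times minus the temperature. This step's barrier is 2.8 kcal/mol in electronic energy and 18.0 kcal/mol in free energy: a correction of +15.2 kcal/mol. +14.3 kcal/mol is the entropy term by itself: where two molecules moved and turned freely, one unit does so at the saddle point, and the rest has become vibration. Counted over 60 of the class's steps, the correction has a median of +13.8 kcal/mol; the middle four fifths reach from +12.8 kcal/mol to +15.1 kcal/mol; the step told here lies over that range. The class's lesson for a further step: electronic barrier plus 13.8 kcal/mol for the barrier in free energy; a margin of 1.3 kcal/mol covered at least four in five counted steps. 2.8 kcal/mol plus 13.8 kcal/mol makes 16.6 kcal/mol; computed: 18.0 kcal/mol; the gap, 1.4 kcal/mol, lies outside the margin.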